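`Fc1cccc([N:1]=[N+:3]=[N-:2])c1.O=[N+]([O-])[CH:5]=[CH2:8]`

The bonds to be made are N1-C5 and N2-C8, in the reaction `Fc1cccc([N:1]=[N+:3]=[N-:2])c1.O=[N+]([O-])[CH:5]=[CH2:8]>>O=[N+]([O-])[C@@H:5]1[N:1](c2cccc(F)c2)[N:3]=[N:2][CH2:8]1`. What else has to change? C5-C8 drops to a single bond, and N1-N3 drops to a single bond. N1 carries the fluorophenyl group, C5 carries the nitro group and C8 is the methylene end, so the two new bonds close a ring of five atoms in the product: N1, N3, N2, C8 and C5. The step drawn here, read from left to right, is a 1,3-dipolar cycloaddition of an azide to an alkene.

The structures of the saddle point and of the minima on both sides were optimised at B3LYP-D3(BJ)/def2-SVP in gas phase; each other level here is a single point on those structures. What has to be known? How high does the saddle point lie at the level of the geometry? What does each other level give for it? How far does each of those barriers stand from the geometry's own value? The level is B3LYP-D3(BJ)/def2-SVP in the gas phase, the energies are given in electronic energy and a barrier is counted from the separated molecules, unless something else is named.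

The starting value is a barrier of 10.4 kcal/mol above the separated molecules, in electronic energy at B3LYP-D3(BJ)/def2-SVP in the gas phase. Is that barrier tied to its level? With the same basis set, the next single point yields a barrier of 18.5 kcal/mol above the separated molecules, in electronic energy at B3LYP/def2-SVP//B3LYP-D3(BJ)/def2-SVP in the gas phase. What does M06-2X/6-31G(d) say of this saddle point? It returns a barrier of 13.2 kcal/mol above the separated molecules, in electronic energy at M06-2X/6-31G(d)//B3LYP-D3(BJ)/def2-SVP in the gas phase. With the basis set changed, the figure is a barrier of 18.8 kcal/mol above the separated molecules, in electronic energy at M06-2X/def2-TZVP//B3LYP-D3(BJ)/def2-SVP in the gas phase. One level remains to be asked, and it brings a barrier of 13.4 kcal/mol above the separated molecules, in electronic energy at PBE0-D3(BJ)/def2-TZVP//B3LYP-D3(BJ)/def2-SVP in the gas phase.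

What of the step as a whole, from the reactants to the product? The level of the geometry gives a reaction energy that comes to -29.1 kcal/mol between the separate, relaxed molecules of the two sides, in electronic energy at B3LYP-D3(BJ)/def2-SVP in the gas phase. The single points begin with a reaction energy that comes to -22.1 kcal/mol between the separate, relaxed molecules of the two sides, in electronic energy at B3LYP/def2-SVP//B3LYP-D3(BJ)/def2-SVP in the gas phase and a reaction energy that comes to -35.7 kcal/mol between the separate, relaxed molecules of the two sides, in electronic energy at M06-2X/6-31G(d)//B3LYP-D3(BJ)/def2-SVP in the gas phase. They continue with a reaction energy that comes to -28.7 kcal/mol between the separate, relaxed molecules of the two sides, in electronic energy at M06-2X/def2-TZVP//B3LYP-D3(BJ)/def2-SVP in the gas phase and a reaction energy that comes to -31.6 kcal/mol between the separate, relaxed molecules of the two sides, in electronic energy at PBE0-D3(BJ)/def2-TZVP//B3LYP-D3(BJ)/def2-SVP in the gas phase.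

That leaves the question of distance, level by level, in the same order. For the first single point, going from B3LYP-D3(BJ)/def2-SVP to B3LYP/def2-SVP//B3LYP-D3(BJ)/def2-SVP, in electronic energy in the gas phase, raises the barrier, counted from the separated molecules, by 8.1 kcal/mol. For the second, going from B3LYP-D3(BJ)/def2-SVP to M06-2X/6-31G(d)//B3LYP-D3(BJ)/def2-SVP, in electronic energy in the gas phase, raises the barrier, counted from the separated molecules, by 2.8 kcal/mol. For the third, going from B3LYP-D3(BJ)/def2-SVP to M06-2X/def2-TZVP//B3LYP-D3(BJ)/def2-SVP, in electronic energy in the gas phase, raises the barrier, counted from the separated molecules, by 8.4 kcal/mol. For the last, going from B3LYP-D3(BJ)/def2-SVP to PBE0-D3(BJ)/def2-TZVP//B3LYP-D3(BJ)/def2-SVP, in electronic energy in the gas phase, raises the barrier, counted from the separated molecules, by 3.0 kcal/mol.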